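Two groups flank the reacting atoms in `c1cc(/[CH:4]=[CH:3]\[CH2:8][O:6][C:5]#[N:2])co1>>c1cc([C@@H:4]([N:2]=[C:5]=[O:6])[CH:3]=[CH2:8])co1`. On the left, the cyanate group sits on the methylene carbon C8 through O6, and C5 links O6 to N2 by a triple bond. C8 is joined to C3, and C3 is double-bonded to C4, which carries the furan ring.

Which bonds must change? Reading across the arrow, N2-C4 forms and O6-C8 breaks. C5-O6 rises to a double bond, C8-C3 rises to a double bond, N2-C5 drops to a double bond, and C3-C4 drops to a single bond. The furan ring is drawn alike on both sides. The step drawn here, read from left to right, is a [3,3]-sigmatropic rearrangement of an allylic cyanate or thiocyanate to an isocyanate or isothiocyanate.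

What joins these two structures? The calculation locates a saddle point at which the reacting atoms form a ring of six atoms. That saddle point and the minima on both sides were optimised at B3LYP-D3(BJ)/def2-SVP, and every other level is a single point on those geometries.

How high is the barrier? Barriers are counted from the reactant at its lowest located minimum; unless something else is named they are given in electronic energy, in the gas phase, at B3LYP-D3(BJ)/def2-SVP. On that footing, the rearrangement has a barrier of 15.2 kcal/mol in electronic energy above the reactant at its lowest located minimum at B3LYP-D3(BJ)/def2-SVP in the gas phase. A single point on the same structures gives a barrier of 18.8 kcal/mol in electronic energy above the reactant at its lowest located minimum at PBE0-D3(BJ)/def2-SVP//B3LYP-D3(BJ)/def2-SVP in the gas phase. The next single point gives a barrier of 22.0 kcal/mol in electronic energy above the reactant at its lowest located minimum at ωB97X-D/def2-SVP//B3LYP-D3(BJ)/def2-SVP in the gas phase.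

Where does the product lie against the reactant? The geometry's own level yields a reaction energy in electronic energy between the reactant and the product, each at its lowest located minimum at B3LYP-D3(BJ)/def2-SVP in the gas phase that comes to -25.9 kcal/mol. The first single point yields a reaction energy in electronic energy between the reactant and the product, each at its lowest located minimum at PBE0-D3(BJ)/def2-SVP//B3LYP-D3(BJ)/def2-SVP in the gas phase that comes to -28.2 kcal/mol. The second yields a reaction energy in electronic energy between the reactant and the product, each at its lowest located minimum at ωB97X-D/def2-SVP//B3LYP-D3(BJ)/def2-SVP in the gas phase that comes to -27.9 kcal/mol.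

How far does each barrier stand from the one at the geometry's own level? Taking the single points in the same order, in electronic energy in the gas phase, the change from B3LYP-D3(BJ)/def2-SVP to PBE0-D3(BJ)/def2-SVP//B3LYP-D3(BJ)/def2-SVP raises the barrier, counted from the reactant at its lowest located minimum, by 3.6 kcal/mol. For the remaining level of this saddle point, in electronic energy in the gas phase, the change from B3LYP-D3(BJ)/def2-SVP to ωB97X-D/def2-SVP//B3LYP-D3(BJ)/def2-SVP raises the barrier, counted from the reactant at its lowest located minimum, by 6.8 kcal/mol.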